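Student: How high is the barrier for `CC[N-:4]/[N+:1](C)=[N:6]/C.C/[CH:9]=[CH:8]\C>>CC[N:4]1[N:1](C)[N:6](C)[C@@H:9](C)[C@H:8]1C`, and what does its transition state look like?

Tutor: The forecaster thought that the two end nitrogens of the chain would behave differently. Before we follow that thought, let us read the drawing together. As drawn, from left to right, this step is a 1,3-dipolar cycloaddition of an azimine to an alkene. Partner A is `CC[N-:4]/[N+:1](C)=[N:6]/C`, which bears N1, N4 and N6, and partner B is `C/[CH:9]=[CH:8]\C`, which bears C8 and C9. N4 carries an ethyl group and the formal negative charge. N1, in the middle, carries a methyl group and the formal positive charge, and N6 bears a methyl group and is joined to N1 by a double bond. C8 and C9 share a double bond, each carries one methyl group, and the two methyl groups are drawn cis. Two bonds form, N4-C8 and N6-C9. The C9-C8 double bond drops to a single bond, and so does the N6-N1 double bond. The product ring holds five atoms, in the order N4, N1, N6, C9 and C8.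

Now back to the forecast, which rests on these structures alone. The forecaster reasoned that N4 should be the more nucleophilic end because of its negative charge, which is probably a mistake, since resonance shares that charge about equally between N4 and N6. On that premise it expected N4 to lead the attack on C8, and it expected the formally neutral N6 to lag in bonding to C9. So the N4-C8 distance should be the shorter of the two. The forecaster judged that two methyl groups would neither activate nor strongly deactivate the alkene. It reasoned that the filled orbital of the dipole would donate into the empty orbital of the alkene, and it judged that pairing to be a poor match. The forecaster guessed a figure for the barrier from that reasoning. It pictured the forming bonds as partway along and the alkene double bond as only partly lengthened, and it concluded that the transition state should be central.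

Let us open the calculation with the geometry. The optimised saddle point has an N4-C8 distance of 2.12 Å at the transition state. The forecast of 2.18 Å for N4-C8 proved 0.06 Å too long, which counts as a hit. Turning to N6, the same structure has an N6-C9 distance of 2.14 Å. The forecast of 2.36 Å for N6-C9 proved 0.22 Å too long.

How far have the bonds come at this point? By bond order is meant the Wiberg bond order in the IAO basis, at B3LYP-D3(BJ)/def2-SVP. The saddle point carries an N4-C8 bond order of 0.40 at the transition state and an N6-C9 bond order of 0.39. In the alkene unit the structure has a C9-C8 bond order of 1.44. The two forming bonds have made 40% of their change in bond order on average, with a synchronicity of 0.99 at the transition state. At the transition state, N4-C8 and N6-C9 are about equally far along. The blind forecast that the transition state would be central holds: the transition state is central.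

Energy comes next. Energies are given in electronic energy at ωB97M-V/def2-TZVP//B3LYP-D3(BJ)/def2-SVP in the gas phase and a barrier is counted from the complex of the two partners, unless something else is named. The path has a single stage. What does it cost to bend each partner into the saddle-point geometry? The electronic distortion energy of partner A at B3LYP-D3(BJ)/def2-SVP in the gas phase, 25.2 kcal/mol, is larger than that of partner B, 11.7 kcal/mol. Against that cost stands an electronic interaction energy of -13.6 kcal/mol between the two distorted partners at the transition state at B3LYP-D3(BJ)/def2-SVP in the gas phase. Past the saddle point the path ends at the product, with a reaction energy that comes to -30.9 kcal/mol in electronic energy between the minima at the two ends of the path at ωB97M-V/def2-TZVP//B3LYP-D3(BJ)/def2-SVP in the gas phase. Now for the height you asked about. One set of structures, the saddle point and the minima on both sides as optimised at B3LYP-D3(BJ)/def2-SVP, gives a barrier in electronic energy above the complex of the two partners in the gas phase of 14.1 kcal/mol at B3LYP-D3(BJ)/def2-SVP, 15.3 kcal/mol at M06-2X/6-311+G(d,p), 14.0 kcal/mol at M06-2X/6-31G(d), 18.0 kcal/mol at ωB97X-D/6-311+G(d,p) and 18.4 kcal/mol at ωB97M-V/def2-TZVP. The blind forecast of 16.0 kcal/mol for the barrier in electronic energy above the complex of the two partners at ωB97M-V/def2-TZVP//B3LYP-D3(BJ)/def2-SVP in the gas phase proved 2.4 kcal/mol too low.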